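`CS[C@H]1C[C@H:2]2[CH:8]=[N:7][C@:9]1(C)[N:1]=[N:6]2`

A: On C9 of `CS[C@H]1C[C@H:2]2[CH:8]=[N:7][C@:9]1(C)[N:1]=[N:6]2` sits a methyl group, and the ring carbon bonded to C9 carries a methylthio group. C2 and C8 bear one hydrogen each, and C2 has a methylene group as its neighbour.

B: Where do those atoms stand in the skeleton?

A: C2 and C9 are the two bridgeheads. Three bridges of two atoms each join them: C8 and N7, linked by a carbon-nitrogen double bond; N6 and N1, linked by a nitrogen-nitrogen double bond; and the methylene carbon with the carbon bearing sulfur.

B: So every pair of bridges closes a ring of six atoms?

A: Yes, three such rings share the two bridgeheads.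

B: What does the reaction do to that cage?

A: The reaction as drawn is `CS[C@H]1C[C@H:2]2[CH:8]=[N:7][C@:9]1(C)[N:1]=[N:6]2>>CS[C@H]1C[CH:2]=[CH:8][N:7]=[C:9]1C.[N:6]#[N:1]`. The bridge of N1 and N6 leaves as a molecule of dinitrogen, and C9-N1 and N6-C2 break in the same step.

B: What remains of the cage?

A: A single ring of six atoms remains: C9, N7, C8, C2, the methylene carbon and the carbon bearing sulfur. One double bond now joins C9 and N7, another joins C2 and C8, and the single bond C8-N7 stands between them.

B: Does any bond to the methyl or methylthio group change?

A: None does. The six bonds that change all lie among C2, C8, N7, C9, N1 and N6.

B: How high does the path run from this cage to the two products?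

A: No structure was relaxed in a solvent: each number there rests on single points at the gas-phase geometries and is set against the gas phase; energies are electronic, at B3LYP-D3(BJ)/def2-SVP, the barrier counted from the minimum at the reactant end of the path; 0.5 kcal/mol or less counts as about the same.

A: For this loss of dinitrogen the calculation finds a barrier of 6.0 kcal/mol in the gas phase.

B: The conductor-like model raises the barrier by 1.8 kcal/mol in acetonitrile and raises it by 1.0 kcal/mol in toluene.

A: The methylthio group stays on its ring carbon throughout this step.

B: SMD raises the barrier by 2.2 kcal/mol in acetonitrile and raises it by 1.1 kcal/mol in toluene.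

A: For each solvent the two continuum models, the conductor-like one and SMD, give barriers within 0.5 kcal/mol of each other.

B: By charge is meant the IAO charge.

A: The labelled atoms are the bridgeheads C2 and C9, the bridge nitrogens N1 and N6, and C8 and N7 of the carbon-nitrogen bridge: C9-N1 and N6-C2 break, N1-N6 rises to a triple bond, C9-N7 and C2-C8 rise to double bonds, and C8-N7 drops to a single bond.

B: At the transition state the labelled atoms bear about as much charge, signs aside, as at the reactant end of the path.

A: Take 100 steps computed alike whose labelled atoms bear about as much charge, signs aside, at the transition state: acetonitrile in the conductor-like model lowers the barrier in 54 of them, leaves it about the same in 33 and raises it in 13; this step is among the 13 with the higher barrier; in SMD acetonitrile raises this step's barrier.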